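`c1(c(C(c2c(O)c3ccccc3oc2=O)CC(=O)c2c([c:7]c(cc2)OC)OC[CH:6]=[CH2:8])c(oc2c1cccc2)=O)O`

On the aromatic ring, C7 carries the radical and sits between the carbon with the methoxy group and the carbon with the allyloxy group, as drawn: `c1(c(C(c2c(O)c3ccccc3oc2=O)CC(=O)c2c([c:7]c(cc2)OC)OC[CH:6]=[CH2:8])c(oc2c1cccc2)=O)O>>c1cccc2oc(c(C(CC(=O)c3ccc(OC)[c:7]4[CH2:8][CH:6]COc34)c3c(O)c4c(oc3=O)cccc4)c(c21)O)=O`. The ketone side chain stands on the ring carbon beyond the allyloxy oxygen. In the allyloxy group, a methylene next to the oxygen carries C6, and C6 is double-bonded to the terminal carbon C8. C8-C7 forms and closes a ring through the oxygen. C8-C6 turns into a single bond, and in the product C6 carries the radical. The drawing shows a closure of a six-membered ring by an aryl radical onto an allyl group.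

The forecaster reasoned that an aryl radical is very reactive and that trading an alkene pi bond for a strong carbon-carbon bond pays well. The transition state should then be early, with a long forming bond. The tether should add a cost over a simple addition between separate molecules. The forecaster argued that the link through the oxygen must bend to bring C8 to the radical orbital. The alkene should also have to tilt toward that orbital. The same tether should draw C7 and C8 somewhat closer at the saddle point than in an addition between separate molecules.

What do the two bonds look like in the computed structures? The alkene shows C8-C6 of length 1.32 Å at the path's reactant end. The calculation then has C8-C7 measuring 2.36 Å in the transition structure, alongside C8-C6 measuring 1.34 Å in the transition structure. The guess of 2.32 Å for C8-C7 came out 0.04 Å too short. The closed ring has C8-C7 measuring 1.51 Å at the end of the path, alongside C8-C6 measuring 1.48 Å at the product end of the path.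

How high is the step? For the energies, gas-phase electronic energy is meant, measured from the minimum on the reactant side. Both energies and geometries rest on a neural network potential, OrbMol v2. The climb comes out as a 4.3 kcal/mol barrier. On that height, the blind forecast of 7.0 kcal/mol for the barrier proved 2.7 kcal/mol too high. For the whole step, the computed figure is a -41.6 kcal/mol reaction energy, between the two end minima. The path began from one initial conformer. The potential was built to copy ωB97M-V with def2-TZVPD.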